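The problem: for `C[NH:3][C:8]#[N:1].C[CH:4](C)[CH2:11][OH:5]>>C[CH2:4]C.[O:5]=[CH2:11].C[N:3]=[C:8]=[NH:1]`, how high is the barrier, and which of the two new bonds to hydrogen, C4-H3 or H5-N1, is further along at the transition state? The answer is wanted in the following convention. The saddle point and the energies are the RGD1 data set's: electronic energies at B3LYP-D3/TZVP in the gas phase, each side as the set optimised it, each molecule on its own. The set assigned the saddle point to this reaction with a trained classifier and reports no path followed from it at a DFT level. Bond orders (Wiberg, IAO basis) and IAO charges are ours, at B3LYP-D3(BJ)/def2-SVP on the set's geometries.

What do the drawings alone tell? In the reactants H3 sits on N3 of `C[NH:3][C:8]#[N:1]`, and H5 sits on O5 of `C[CH:4](C)[CH2:11][OH:5]`. In the products the former H3 is bonded to C4 in `C[CH2:4]C`, the former H5 is bonded to N1 in `C[N:3]=[C:8]=[NH:1]`, and C11 with O5 stands alone as `[CH2:11]=[O:5]`. So N3-H3, O5-H5 and C4-C11 break, while C4-H3 and H5-N1 form. The reacting atoms make a ring of eight at the saddle point.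

What would one say without a computer? The forecaster reasoned that cutting a strong, unpolarised carbon-carbon bond should be costly. It reasoned that a saturated carbon would be a reluctant taker of hydrogen from nitrogen. The forecaster judged the handing of hydrogen from oxygen to the cyano nitrogen to be the easy part, and it thought that the emerging carbonyl group would help to loosen the carbon-carbon bond. The forecaster expected the new bond at carbon to be fairly advanced and that H5 would already sit close to N1.

How high is the climb? The saddle point stands at a barrier of 67.1 kcal/mol above the separate reactants. On that height: the blind forecast of 55.0 kcal/mol for the barrier came out 12.1 kcal/mol too low. What does the product side cost? The calculation gives a reaction energy of 17.1 kcal/mol. For the way back there is a reverse barrier above the separate products that comes to 50.0 kcal/mol.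

How far has each new bond come? The optimised saddle point has a C4-H3 distance of 1.29 Å at the transition state and an H5-N1 distance of 1.67 Å. The forecast of 1.45 Å for C4-H3 came out 0.16 Å too long. For the other hydrogen, the forecast of 1.30 Å for H5-N1 came out 0.37 Å too short. In shares of change, C4-H3 has made 53% of its change in bond order, and H5-N1 has made 18% of its change in bond order.

The answer: a barrier of 67.1 kcal/mol above the separate reactants at B3LYP-D3/TZVP; C4-H3 further along than H5-N1 at the transition state.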